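`CO[C:7]1=[C:5](Cl)[CH2:9][O:3][C:2](=O)[CH2:6]1>>CO[C:7]([C:5](Cl)=[CH2:9])=[CH2:6].O=[C:2]=[O:3]`

`CCC[C:7]1=[C:5](Cl)[CH2:9][O:3][C:2](=O)[CH2:6]1>>CCC[C:7]([C:5](Cl)=[CH2:9])=[CH2:6].O=[C:2]=[O:3]`

Taken from left to right as drawn, the one reaction is a retro-hetero-Diels-Alder loss of carbon dioxide from a 3,6-dihydro-2-pyranone to a diene and so is the other.

One thing differs between the two drawings: the group on C7, a methoxy group in the methoxy member and a propyl group in the propyl member. On the left-hand side of each reaction stands a single molecule, a six-membered ring with one ring oxygen, a carbonyl group and a chlorine. On the right-hand side stand two molecules: an open-chain diene that keeps the chlorine, and carbon dioxide. In both members, the right-hand side has lost two bonds of the ring, C6-C2 and C9-O3, and the ring is open. C6-C7, C5-C9 and O3-C2 each rise to a double bond, and C7-C5 drops to a single bond. The changed group sits directly on an atom whose bonds change. In the ring, C7 is one end of the C7-C5 double bond. In the diene, the same carbon carries the double bond to C6. C6 and C5 are the neighbours of C7 on both sides of the drawing, and on the left-hand side C2 and C9 stand one atom beyond them.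

Neither the level nor the medium changes: each number is a reaction energy at B3LYP-D3(BJ)/def2-SVP in the gas phase; either member's reaction energy is a difference between the separate, relaxed molecules of the two sides: right-hand side less left-hand side; a difference of 1.0 kcal/mol or less is too close to call; above that, the lower reaction energy is the more negative or less positive one; reactants and products keep the structures optimised at B3LYP-D3(BJ)/def2-SVP, where their harmonic frequencies are computed as well; the conditions behind a free energy are an ideal gas at 1 atm for each molecule, and 298.15 K; one molecule ends as two in both reactions: translation and rotation are gained at the cost of vibration, a gain of entropy that the free energy counts and the electronic energy does not.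

For the reaction energy in electronic energy the calculation returns -1.4 kcal/mol for the methoxy member and 4.8 kcal/mol for the propyl member; the methoxy member's reaction energy is the lower of the two, by 6.2 kcal/mol.

In free energy the methoxy member shows a reaction energy of -15.6 kcal/mol, the propyl member one of -9.4 kcal/mol: the methoxy member is lower in reaction energy by 6.2 kcal/mol.

Subtracting the methoxy member's reaction energy from the propyl member's gives the energy of a formal exchange: the propyl member's reaction forwards, the methoxy member's backwards.

From electronic energy to free energy, -14.2 kcal/mol is the shift of the methoxy member's reaction energy and -14.2 kcal/mol that of the propyl member's; the difference is +6.2 kcal/mol both times: unchanged to the tenth.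

In this class, where 300 pairs of 247 reactions are counted, signs aside, the median is 14.4 kcal/mol for a reaction energy's shift and 0.5 kcal/mol for a difference's change, and 1.2 kcal/mol bounds the change in eight pairs out of ten; 215 pairs can be ranked in electronic energy, and in free energy the ranking is unchanged in 176, reversed in 1 and lost, as too close, in 38; this pair is part of that count.

For one more pair from the class, take the difference in free energy to be its value in electronic energy: within 1.2 kcal/mol of that value eight times out of ten; of the 215 ranked pairs the ranking survives in 176; for a single reaction energy the median shift is 14.4 kcal/mol, two times the difference's 0.5 kcal/mol or more; agreement between the two settings is counted; the accuracy of the harmonic treatment is a separate matter.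

In this pair the difference is the same to the tenth at both settings, within the rule's 1.2 kcal/mol; in electronic energy as in free energy, the lower reaction energy belongs to the methoxy member.

How often such an estimate holds was counted on some computed cases of the class; for further cases it may hold less often.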